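On first seeing `C[NH+:5]([CH3:3])[CH-:8]C#N>>C[NH:5][C@H:8](C#N)[CH3:3]`, the forecaster thought of a methyl group shifting from a positively charged nitrogen onto the negatively charged carbon next door. As drawn, the reactant `C[NH+:5]([CH3:3])[CH-:8]C#N` carries a formal plus on N5 and a formal minus on C8, and C8 also bears the cyano group. The product `C[NH:5][C@@H:8]([CH3:3])C#N` has no formal charges. Between the two pictures N5-C3 breaks and C8-C3 forms, and the three reacting atoms make up a three-membered ring at the transition state.

The forecaster reasoned that a saturated carbon bridging N5 and C8 in so small a ring would be an awkward arrangement for the orbitals involved. It reasoned that the cyano group would draw the lone pair on C8 into its own pi system, and that this should blunt the attack on C3. The forecaster judged that the proton and the remaining methyl group on N5 would do only a limited amount to help the nitrogen side let go. From these points the forecaster expected a barrier above what a common polar step costs. For the geometry, the forecaster pictured a bridged methyl group whose two partial bonds should both be stretched. The forecaster assumed that the release of energy on cancelling the charges would pull the saddle point toward the reactant, but it reasoned that the bridging demands of C3 should pull the other way. The transition state was expected to be central.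

Bond orders (Wiberg, IAO basis) and IAO charges are ours, at B3LYP-D3(BJ)/def2-SVP on the geometries of the data set of Grambow, Pattanaik and Green, as is any energy named at that level. The saddle point and the energies at ωB97X-D3/def2-TZVP are that set's own: electronic energies in the gas phase, each side as the set optimised it. The set checked that the motion of the imaginary mode fits the bonds that change, and it reports no path followed down from the saddle point. In the set the step runs the other way round, from the side told here as the product; the barrier at the set's level is counted from the set's own energies of the saddle point and of the side told here as the reactant.

Geometry comes before energy for anyone who wants to see what the methyl group is doing. The nitrogen-to-methyl bond is an ordinary single bond as drawn, and the optimised structure has N5-C3 measuring 1.48 Å in the reactant. At the saddle point the calculation finds N5-C3 measuring 1.90 Å at the transition state. On this breaking bond, the forecast of 2.05 Å for N5-C3 was 0.15 Å too long, which counts as a hit. The carbon-carbon partner is the next thing to look at, with C8-C3 measuring 2.06 Å, set against C8-C3 measuring 1.52 Å in the product. The blind forecast of 2.20 Å for C8-C3 at the transition state was 0.14 Å too long, which counts as a hit.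

Lengths are one yardstick and bond orders another. The saddle point shows an N5-C3 bond order of 0.45 and a C8-C3 bond order of 0.44. Put as shares of the change: N5-C3 stands at 54% of its change in bond order, and C8-C3 stands at 44% of its change in bond order. On average the two forming and breaking bonds stand at 49% of their change in bond order. As for where the saddle point lies between the two sides, the blind forecast that the transition state would be central holds: the saddle point is central.

The charges give a further view of the three atoms. The carbon drawn with the minus sign has a charge of -0.48 e on C8 in the reactant and a charge of -0.31 e on C8 at the transition state. The nitrogen drawn with the plus sign has a charge of -0.02 e on N5 in the reactant and a charge of -0.22 e on N5 at the transition state. The migrating methyl carbon has a charge of -0.28 e on C3 in the reactant and a charge of -0.25 e on C3 at the transition state.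

Now the energies. Comparing the two sides, the computed result is a -48.2 kcal/mol reaction energy. The way back has a reverse barrier of 105.7 kcal/mol above the product. A second look at the forward climb gives a 52.5 kcal/mol barrier above the reactant at B3LYP-D3(BJ)/def2-SVP//ωB97X-D3/def2-TZVP. The data set's own energies yield a 57.6 kcal/mol barrier above the reactant. Against that figure, the blind forecast of 33.0 kcal/mol for the barrier was 24.6 kcal/mol too low.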